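`CC[N:3](/[CH:5]=[N:1]/c1ccccc1F)[C:7](C)=O`

Notes to self: one saddle point, several numbers called the barrier.

Look at the reactant first. N3 carries an ethyl group and the acetyl carbon C7, and its third bond goes to C5. C5 bears a hydrogen and is double-bonded to N1, and N1 carries the ortho-fluorophenyl ring. The acetyl group therefore starts on the nitrogen that has the ethyl group, with N3 and C5 lying between C7 and N1.

The step as drawn: `CC[N:3](/[CH:5]=[N:1]/c1ccccc1F)[C:7](C)=O>>CC/[N:3]=[CH:5]/[N:1](c1ccccc1F)[C:7](C)=O`

As drawn, from left to right, this step is a 1,3-shift of an acyl group between the two nitrogens of an amidine.

Reading the two sides against each other, C7-N1 forms and C7-N3 breaks. In the same step N3-C5 rises to a double bond and C5-N1 drops to a single bond. On the right, N1 holds the acetyl group and the aryl ring, while N3 keeps its ethyl group.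

Now the questions. How high is the saddle point above the reactant? How far does that number move with the kind of energy? How far does it move with another level on the same geometries? And what happens with a solvent model around the molecule?

I need a convention to start from: the level is ωB97M-V/def2-TZVP//B3LYP-D3(BJ)/def2-SVP in the gas phase, the energies are given in electronic energy and a barrier is counted from the reactant at its lowest located minimum, unless something else is named. On that footing the calculation gives a 39.7 kcal/mol barrier at ωB97M-V/def2-TZVP//B3LYP-D3(BJ)/def2-SVP in the gas phase, in electronic energy, above the reactant at its lowest located minimum.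

Next I walk through the kinds of energy, starting from that bare electronic value. Zero-point energy is the vibrational energy that a molecule retains even in its lowest vibrational state. With that term included, the saddle point lies at a 37.6 kcal/mol barrier at ωB97M-V/def2-TZVP//B3LYP-D3(BJ)/def2-SVP in the gas phase, in electronic energy with zero-point energy, above the reactant at its lowest located minimum. The enthalpy entry is a 37.6 kcal/mol barrier at ωB97M-V/def2-TZVP//B3LYP-D3(BJ)/def2-SVP in the gas phase, in enthalpy, above the reactant at its lowest located minimum. Free energy comes next, and the climb comes out as a 37.6 kcal/mol barrier at ωB97M-V/def2-TZVP//B3LYP-D3(BJ)/def2-SVP in the gas phase, in free energy (harmonic, 1 atm), above the reactant at its lowest located minimum. Treating the low modes after Grimme yields a 37.8 kcal/mol barrier at ωB97M-V/def2-TZVP//B3LYP-D3(BJ)/def2-SVP in the gas phase, in free energy (low modes after Grimme, 1 atm), above the reactant at its lowest located minimum. The standard state is the last switch on this list. For the harmonic treatment that means a 37.6 kcal/mol barrier at ωB97M-V/def2-TZVP//B3LYP-D3(BJ)/def2-SVP in the gas phase, in free energy (harmonic, 1 M), above the reactant at its lowest located minimum, and for the Grimme treatment a 37.8 kcal/mol barrier at ωB97M-V/def2-TZVP//B3LYP-D3(BJ)/def2-SVP in the gas phase, in free energy (low modes after Grimme, 1 M), above the reactant at its lowest located minimum.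

Now I hold the geometries fixed and swap the method. Side by side, one set of structures, the saddle point and the minima on both sides as optimised at B3LYP-D3(BJ)/def2-SVP, gives a barrier in electronic energy above the reactant at its lowest located minimum in the gas phase of 38.4 kcal/mol at B3LYP-D3(BJ)/def2-SVP, 38.9 kcal/mol at ωB97X-D/6-311+G(d,p), 38.9 kcal/mol at ωB97X-D/def2-SVP and 39.7 kcal/mol at ωB97M-V/def2-TZVP. Taking the larger basis first, going from B3LYP-D3(BJ)/def2-SVP to ωB97X-D/6-311+G(d,p)//B3LYP-D3(BJ)/def2-SVP, in electronic energy in the gas phase, moves the barrier, counted from the reactant at its lowest located minimum, by 0.5 kcal/mol: the two values count as about the same. For the smaller basis, going from B3LYP-D3(BJ)/def2-SVP to ωB97X-D/def2-SVP//B3LYP-D3(BJ)/def2-SVP, in electronic energy in the gas phase, moves the barrier, counted from the reactant at its lowest located minimum, by 0.5 kcal/mol: the two values count as about the same.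

Solvent models come last, beginning with the polar solvent. In the first model, the barrier, counted from the reactant at its lowest located minimum, moves by 0.9 kcal/mol on the way from the gas phase into a conductor-like polarizable continuum model of acetonitrile, at B3LYP-D3(BJ)/def2-SVP, in electronic energy: the two values count as about the same. Staying with that solvent, the barrier, counted from the reactant at its lowest located minimum, moves by 1.0 kcal/mol on the way from the gas phase into the SMD (solvation model based on density) continuum model of acetonitrile, at B3LYP-D3(BJ)/def2-SVP, in electronic energy: the two values count as about the same. Turning to the other solvent, the barrier, counted from the reactant at its lowest located minimum, moves by 0.4 kcal/mol on the way from the gas phase into a conductor-like polarizable continuum model of toluene, at B3LYP-D3(BJ)/def2-SVP, in electronic energy: the two values count as about the same. With its second model, the barrier, counted from the reactant at its lowest located minimum, moves by 1.0 kcal/mol on the way from the gas phase into the SMD (solvation model based on density) continuum model of toluene, at B3LYP-D3(BJ)/def2-SVP, in electronic energy: the two values count as about the same.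

Where does the step lead? The path ends with a reaction energy of 6.4 kcal/mol at B3LYP-D3(BJ)/def2-SVP in the gas phase, in electronic energy, between the minima at the two ends of the path. The two minima also have a reaction energy of 4.9 kcal/mol at ωB97M-V/def2-TZVP//B3LYP-D3(BJ)/def2-SVP in the gas phase, in electronic energy, between the minima at the two ends of the path.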